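Start at the reactant end of the path, with the sulfinate ester `COC(=O)C[C:6]#[C:7][CH2:5][O:2][S@:4](C)=O`. Read along the chain from the left: a methyl ester, then a methylene group, then C6, which is joined to C7 by a triple bond. C7 carries C5, a methylene carbon, and C5 carries O2. O2 links on to S4, and S4 bears a methyl group and a second oxygen, drawn with a double bond. At this end C6 and S4 have no bond between them. The whole change, as drawn, is `COC(=O)C[C:6]#[C:7][CH2:5][O:2][S@:4](C)=O>>COC(=O)C[C:6](=[C:7]=[CH2:5])[S@@:4](C)(=O)=[O:2]`. The step drawn here, read from left to right, is a [2,3] rearrangement of a propargyl sulfinate to an allenyl sulfone.

On the right of the arrow S4 sits directly on C6, with its methyl group and both oxygens, and C6, C7 and C5 form a row joined by two double bonds, with C5 as a methylene end. For a chemist planning on this step, the bookkeeping is short: C6-S4 forms and C5-O2 breaks. In the same step C7-C5 rises to a double bond, O2-S4 rises to a double bond, and the triple bond C6-C7 becomes a double bond. The methyl ester and the methylene group on C6 take no part in the drawn change. At the transition state C6, C7, C5, O2 and S4 form a ring of five atoms.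

Two conventions apply from here on. The level is B3LYP-D3(BJ)/def2-SVP in the gas phase and the energies are given in electronic energy, unless something else is named; a barrier is counted from the minimum at the reactant end of the path. Charges are IAO charges and bond orders are Wiberg bond orders in the IAO basis.

Look to C6-S4 and C5-O2 now: 1% into the stretch of the path in which the bonds change, the electronic energy at B3LYP-D3(BJ)/def2-SVP in the gas phase stands at 18.0 kcal/mol above the minimum at the reactant end of the path; C6-S4 is 2.56 Å long (bond order 0.06), C5-O2 is 1.46 Å long (0.91).

Where along the stretch does the transition state lie? The transition state comes at 48% of the stretch of the path in which the bonds change. And how high is that top of the path? The calculation gives a barrier in electronic energy above the minimum at the reactant end of the path at B3LYP-D3(BJ)/def2-SVP in the gas phase that comes to 31.0 kcal/mol. Beside it stands a barrier in electronic energy above the minimum at the reactant end of the path at ωB97M-V/def2-TZVP//B3LYP-D3(BJ)/def2-SVP in the gas phase that comes to 25.1 kcal/mol.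

Which of the two bonds has come further at that saddle point? At the transition state, C5-O2 is less advanced than C6-S4. How much of the bond change is done there? The two forming and breaking bonds have made 57% of their change in bond order at the transition state, on average: by that measure (under 40% early, over 60% late) it is central; where it lies on the way, in per cent of the stretch, is another measure. Do the two bonds change together or one after the other? Along the path C5-O2 lags behind C6-S4. At what point does each reach its midpoint? C6-S4 is half changed at 30% of the stretch of the path in which the bonds change, and C5-O2 is half changed at 57% of that stretch. Along the path the bonds change in one stage.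

The same two bonds, C6-S4 and C5-O2, are the ones to read again: 74% into the stretch of the path in which the bonds change, the electronic energy at B3LYP-D3(BJ)/def2-SVP in the gas phase stands at 22.1 kcal/mol above the minimum at the reactant end of the path; C6-S4 is 1.92 Å long (bond order 0.65), C5-O2 is 2.13 Å long (0.18). The point at 74% of that stretch is not the path's end: its energy stands 23.5 kcal/mol above the minimum at the product end of the path. The step has a reaction energy of -1.4 kcal/mol in electronic energy between the minima at the two ends of the path at B3LYP-D3(BJ)/def2-SVP in the gas phase. The def2-SVP basis is too small for the bonds of oxidised sulfur. This step's reaction energy is better taken from ωB97M-V/def2-TZVP, which on the same geometries gives -13.7 kcal/mol.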